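Every path starts from the same two molecules, the diene `Cl[C:6]1=[CH:4]C[CH:1]=[CH:9]1` and the imine `C/[N:3]=[CH:8]/c1cccc(F)c1`. In the diene, C6 carries the chlorine and is double-bonded to C4, and C9 is double-bonded to C1. A methylene carbon joins C4 and C1, closing a five-membered ring. In the imine, N3 bears a methyl group, C8 bears a fluorophenyl ring, and N3 and C8 are double-bonded.

All four paths are one reaction step with the same outline. The two ends of the diene, C4 and C1, each bond to one end of the imine's double bond. C6-C9 rises to a double bond, C4-C6 and C9-C1 drop to single bonds, and C8-N3 drops to a single bond. At the transition state, C4, C6, C9, C1, N3 and C8 form a ring of six atoms. In each product, C1 and C4 are bridgeheads, linked by the methylene carbon, by the two-atom bridge of C6 and C9, and by the two-atom bridge of N3 and C8.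

Where do the paths part? They part over which end meets which. The endo meta path, `Cl[C:6]1=[CH:4]C[CH:1]=[CH:9]1.C/[N:3]=[CH:8]/c1cccc(F)c1>>C[N:3]1[C@@H:1]2C[C@@H:4]([C:6](Cl)=[CH:9]2)[C@H:8]1c1cccc(F)c1`, forms C4-C8 and C1-N3, and the exo meta path forms the same two bonds. The endo para path, `Cl[C:6]1=[CH:4]C[CH:1]=[CH:9]1.C/[N:3]=[CH:8]/c1cccc(F)c1>>C[N:3]1[C@H:4]2C[C@H:1]([CH:9]=[C:6]2Cl)[C@@H:8]1c1cccc(F)c1`, forms C1-C8 and C4-N3, and the exo para path forms the same two bonds. That leaves two things open: how far has each new bond come at each transition state, and how high does each transition state stand?

Take the bonds now. Throughout, the bond orders are of Wiberg's kind, in the IAO basis, at B3LYP-D3(BJ)/def2-SVP. The optimised structure of the endo meta path has C4-C8 at 2.38 Å and C1-N3 at 1.87 Å at the transition state of the endo meta path. C4-C8 has made 34% of its change in bond order, and C1-N3 has made 56% of its change in bond order. The next structure shows C4-C8 at 2.19 Å and C1-N3 at 2.00 Å at the transition state of the exo meta path. C4-C8 has made 42% of its change in bond order, and C1-N3 has made 48% of its change in bond order. The para pairing gives C1-C8 at 2.28 Å and C4-N3 at 1.94 Å at the transition state of the endo para path. C1-C8 has made 38% of its change in bond order, and C4-N3 has made 52% of its change in bond order. The exo partner of that structure has C1-C8 at 2.24 Å and C4-N3 at 1.98 Å at the transition state of the exo para path. C1-C8 has made 39% of its change in bond order, and C4-N3 has made 49% of its change in bond order.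

How high, then, are the four transition states? Here the level is ωB97M-V/def2-TZVP//B3LYP-D3(BJ)/def2-SVP in the gas phase, the energies are given in electronic energy and a barrier is counted from the separated molecules, unless something else is named. The calculation comes to a barrier of 24.8 kcal/mol in electronic energy above the separated molecules at ωB97M-V/def2-TZVP//B3LYP-D3(BJ)/def2-SVP in the gas phase on the endo meta path. Next comes a barrier of 21.8 kcal/mol in electronic energy above the separated molecules at ωB97M-V/def2-TZVP//B3LYP-D3(BJ)/def2-SVP in the gas phase on the exo meta path. Then there is a barrier of 25.8 kcal/mol in electronic energy above the separated molecules at ωB97M-V/def2-TZVP//B3LYP-D3(BJ)/def2-SVP in the gas phase on the endo para path. Beside these stands a barrier of 22.9 kcal/mol in electronic energy above the separated molecules at ωB97M-V/def2-TZVP//B3LYP-D3(BJ)/def2-SVP in the gas phase on the exo para path.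

What separates the paths that share the exo name? Set side by side, from the exo meta path to the exo para path the barrier in electronic energy above the separated molecules at ωB97M-V/def2-TZVP//B3LYP-D3(BJ)/def2-SVP in the gas phase goes up by 1.1 kcal/mol, from 21.8 kcal/mol to 22.9 kcal/mol. The exo meta path is favoured over the exo para path, of the paths computed. Over all four paths there is a range of 4.0 kcal/mol between the lowest and the highest value of the barrier in electronic energy above the separated molecules at ωB97M-V/def2-TZVP//B3LYP-D3(BJ)/def2-SVP in the gas phase in the series, and the lowest barrier in electronic energy above the separated molecules at ωB97M-V/def2-TZVP//B3LYP-D3(BJ)/def2-SVP in the gas phase in the series is 21.8 kcal/mol, on the exo meta path.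

What of endo against exo within the meta pairing? In the calculation, from the exo meta path to the endo meta path the barrier in electronic energy above the separated molecules at ωB97M-V/def2-TZVP//B3LYP-D3(BJ)/def2-SVP in the gas phase goes up by 3.0 kcal/mol, from 21.8 kcal/mol to 24.8 kcal/mol. Across the two pairings, the barrier in electronic energy above the separated molecules at ωB97M-V/def2-TZVP//B3LYP-D3(BJ)/def2-SVP in the gas phase on the endo meta path, 24.8 kcal/mol, is higher than that on the exo para path, 22.9 kcal/mol.

Which of the two new bonds has come further on the endo meta path? C1-N3 is further along than C4-C8 at the transition state of the endo meta path.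

And where along its path does each transition state stand? The transition state is central in all four paths.

Now the four products, each with its reaction energy. In rising order of the reaction energy in electronic energy between the separate, relaxed molecules of the two sides at ωB97M-V/def2-TZVP//B3LYP-D3(BJ)/def2-SVP in the gas phase: the exo meta path, -18.1 kcal/mol, and the exo para path, -18.1 kcal/mol, about the same; the endo meta path, -16.1 kcal/mol, and the endo para path, -15.9 kcal/mol, about the same.

Does the reaction energy go along with the barrier here?

Among the four paths, in every pair that differs in both, the lower barrier in electronic energy above the separated molecules at ωB97M-V/def2-TZVP//B3LYP-D3(BJ)/def2-SVP in the gas phase goes with the lower reaction energy between the separate, relaxed molecules of the two sides; in one further pair the barrier differs though the reaction energy does not.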